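`[CH2:2]=[O+:5][O-:9].N#Cc1ccc([CH:8]=[CH2:7])cc1>>N#Cc1ccc([CH:8]2[CH2:2][O:5][O:9][CH2:7]2)cc1`

`[CH2:2]=[O+:5][O-:9].CC(=O)N(C)[CH:8]=[CH2:7]>>CC(=O)N(C)[CH:8]1[CH2:2][O:5][O:9][CH2:7]1`

The pair shown is made of two reactions of a single class: from left to right as drawn, a 1,3-dipolar cycloaddition of a carbonyl oxide to an alkene each time.

Same in both: the left-hand side holds the three-atom unit C2, O5, O9, with C2 doubly bonded to O5, a formal plus charge on O5 and a formal minus charge on O9. Beside it stands an alkene, C8 doubly bonded to C7, with C7 a methylene end. The right-hand side of each reaction is one molecule, a saturated five-membered ring running C8, C2, O5, O9, C7 and back to C8, and it carries no formal charges. Two bonds form: C2-C8 and O9-C7. C2-O5 drops to a single bond, and so does C8-C7.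

The one group swapped is the one on C8. In the 4-cyanophenyl member, C8 carries a benzene ring through one ring carbon, with the cyano group para to C8. In the acetyl(methyl)amino member, C8 carries a nitrogen that also bears a methyl group and an acetyl group. Each group sits directly on an atom whose bonds change: on the left on the alkene carbon C8, on the right on the ring carbon C8, bonded to C2 and C7.

Structures are not part of the comparison: reactants and products are the gas-phase ones in both media; a difference of 1.0 kcal/mol or less is too close to call; above that, the lower reaction energy is the more negative or less positive one; what is compared throughout is the electronic reaction energy at B3LYP-D3(BJ)/def2-SVP; one definition serves both members: right-hand side less left-hand side, taken between the separate, relaxed molecules of the two sides.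

Taken in the gas phase, the reaction energy is -64.3 kcal/mol in the 4-cyanophenyl member's case and -61.6 kcal/mol in the acetyl(methyl)amino member's: a difference of 2.7 kcal/mol, and the 4-cyanophenyl member lies lower.

For the reaction energy in a conductor-like polarizable continuum model of acetonitrile the calculation returns -59.9 kcal/mol for the 4-cyanophenyl member and -57.7 kcal/mol for the acetyl(methyl)amino member: a difference of 2.2 kcal/mol, and the 4-cyanophenyl member lies lower.

Subtracting the 4-cyanophenyl member's reaction energy from the acetyl(methyl)amino member's gives the energy of a formal exchange: the acetyl(methyl)amino member's reaction forwards, the 4-cyanophenyl member's backwards.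

The shifts from the gas phase to the conductor-like model of acetonitrile are +4.4 kcal/mol (the 4-cyanophenyl member) and +3.9 kcal/mol (the acetyl(methyl)amino member); the difference reads +2.7 kcal/mol in the gas phase and +2.2 kcal/mol in the conductor-like model of acetonitrile and so changes by 0.5 kcal/mol.

For 196 pairs from 175 reactions of the class, 0.6 kcal/mol is the median size of a difference's change, 4.6 kcal/mol that of a reaction energy's shift; in eight pairs out of ten the change is 1.1 kcal/mol or less; of 136 pairs with a lower member in the gas phase, that member is still the lower in the conductor-like model of acetonitrile in 127, the other one in none, and the call is too close in 9; this pair was itself counted.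

In the case of one more pair from this class, estimate the difference in the conductor-like model of acetonitrile by the one in the gas phase; eight times out of ten the two lie within 1.1 kcal/mol; the ranking is kept in 127 of 136 ranked pairs; for a single reaction energy the median shift is 4.6 kcal/mol, two times the difference's 0.6 kcal/mol or more; agreement between the two settings is counted; the accuracy of the continuum model is a separate matter.

Carried over unchanged, this pair's difference would be off by 0.5 kcal/mol, within the 1.1 kcal/mol allowed; in the gas phase as in the conductor-like model of acetonitrile, the lower reaction energy belongs to the 4-cyanophenyl member.

How often such an estimate holds was counted on some computed cases of the class; for further cases it may hold less often.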